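`COc1ccc([C:7]#[N+:9][N-:1]/[C:8](OC)=[N:5]/C)cc1`

We have one bond to make, C7-N5, and the drawing marks none to break. Let us put the whole step on the board: `COc1ccc([C:7]#[N+:9][N-:1]/[C:8](OC)=[N:5]/C)cc1>>COc1ccc(-[c:7]2[n:5](C)[c:8](OC)[n:1][n:9]2)cc1`. The step drawn here, read from left to right, is a ring closure of an N-imidoyl nitrile imine to a 4H-1,2,4-triazole.

Start on the left. An open chain runs from C7 through N9, N1 and C8 to N5. C7 carries the methoxyphenyl ring, C8 carries a methoxy group, and N5 carries a methyl group. C7-N9 is drawn as a triple bond, N1-C8 as a single bond, and C8-N5 as a double bond. N9 has a positive formal charge and N1 a negative one.

Now the right side. The product has a five-membered ring and no formal charges. Going round that ring, we read C7, N9, N1, C8 and N5, and then C7 again. The substituents stay on their atoms: the methoxyphenyl ring on C7, the methoxy group on C8, the methyl group on N5. So the new bond joins the two ends of the chain, and C7-N9, N1-C8 and C8-N5 stand in the ring on the right.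

Two conventions go on the board. Bond orders are Wiberg bond orders in the IAO basis and charges are IAO charges. Unless the sentence names something else, read every energy as electronic energy at B3LYP-D3(BJ)/def2-SVP in the gas phase and every barrier as measured from the minimum at the reactant end of the path.

The atoms to watch along the path are C7 and N5, the two ends of the new bond. The point at 1% of the stretch of the path in which the bonds change has an electronic energy at B3LYP-D3(BJ)/def2-SVP in the gas phase of 5.2 kcal/mol above the minimum at the reactant end of the path, with 2.62 Å for C7-N5 (bond order 0.10).

How high is the climb from the reactant end of the path? The calculation finds a barrier that comes to 5.7 kcal/mol above the minimum at the reactant end of the path, in electronic energy at B3LYP-D3(BJ)/def2-SVP in the gas phase. Beside it stands a barrier that comes to 4.5 kcal/mol above the minimum at the reactant end of the path, in electronic energy at ωB97M-V/def2-TZVP//B3LYP-D3(BJ)/def2-SVP in the gas phase.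

Where does the transition state lie along the stretch? 17% of the stretch of the path in which the bonds change lies before the transition state.

How far has the bond change come at the transition state? Judged by how far the bond change has come at the transition state, 12% (under 40% early, over 60% late), the transition state is early; the per cent of the stretch says where it lies on the way, which is another measure.

The path runs in one stage.

At which point of the stretch has C7-N5 made half of its change? C7-N5 has made half of its change by 56% of the stretch of the path in which the bonds change.

We go back to C7-N5 on the board. The point at 98% of the stretch of the path in which the bonds change has an electronic energy at B3LYP-D3(BJ)/def2-SVP in the gas phase of 34.2 kcal/mol below the minimum at the reactant end of the path, with 1.49 Å for C7-N5 (bond order 1.08). At 98% of that stretch the path is not yet at its end: the energy there lies 15.9 kcal/mol above the minimum at the product end of the path. Between the two minima the calculation gives a reaction energy of -50.1 kcal/mol between the minima at the two ends of the path, in electronic energy at B3LYP-D3(BJ)/def2-SVP in the gas phase. This step's reaction energy is better taken from ωB97M-V/def2-TZVP, which on the same geometries gives -57.6 kcal/mol.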